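`CCC[C:3]1=[C:1](C#N)[C:4](=[O:8])[C:5](=[O:7])[O:9]1>>CCC[C:3]([C:1](C#N)=[C:4]=[O:8])=[O:9].[C-:5]#[O+:7]`

`N#C[C:1]1=[C:3](c2cccc(F)c2)[O:9][C:5](=[O:7])[C:4]1=[O:8]>>N#C[C:1]([C:3](c1cccc(F)c1)=[O:9])=[C:4]=[O:8].[C-:5]#[O+:7]`

Read from left to right, both reactions drawn here are of one class: each is a loss of carbon monoxide from a furan-2,3-dione to an alpha-oxoketene.

What stays the same in both reactions is the five-membered ring, closed by the atoms C1, C3, O9, C5 and C4. C1 and C3 share the ring double bond, and C1 bears a cyano group. C4 is a ketone carbon with its oxygen O8. C5, bonded to the ring oxygen O9, carries O7 as a carbonyl oxygen. Two bonds break in the propyl member and the 3-fluorophenyl member alike, O9-C5 and C5-C4, and no bond forms between atoms that were apart. These two breaks open the ring and free C5 with O7. As drawn, C1-C3 drops to a single bond, O9-C3 rises to a double bond, C4-C1 rises to a double bond and C5-O7 rises to a triple bond. The one group that differs stands on C3: a straight three-carbon chain in the propyl member, and a phenyl ring with fluorine at its third position in the 3-fluorophenyl member. C3 keeps all its neighbours. It is an end of neither breaking bond, but it is an end of two bonds that change order, and it stands next to O9, which loses its bond to C5. The products are carbon monoxide, made of C5 and O7, and an open-chain molecule in which C1 carries the cyano group, the ketene carbon C4 with O8, and the ketone carbon C3 with O9 and the varied group.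

At 1.0 kcal/mol or less a gap counts as too close to call; every barrier below is an electronic energy in the gas phase; each structure is the one optimised at B3LYP-D3(BJ)/def2-SVP, whatever the level of its energy; for either member a barrier is the height above the reactant at its lowest located minimum. For the propyl member the barrier at B3LYP-D3(BJ)/def2-SVP is 28.5 kcal/mol, for the 3-fluorophenyl member it is 32.2 kcal/mol; the propyl member's is the lower by 3.7 kcal/mol. The propyl member's barrier stands at 24.6 kcal/mol and the 3-fluorophenyl member's at 28.2 kcal/mol at B3LYP-D3(BJ)/def2-TZVP; between the two lies a gap of 3.6 kcal/mol, the propyl member being the lower. With the change of level the propyl member's barrier moves by -3.9 kcal/mol and the 3-fluorophenyl member's by -4.0 kcal/mol; the gap between the two, counted as the 3-fluorophenyl member's barrier less the propyl member's, changes from +3.7 kcal/mol to +3.6 kcal/mol, by 0.1 kcal/mol. With 345 pairs of 238 reactions of this class counted, by size, the median move is 3.4 kcal/mol for a barrier and 0.2 kcal/mol for a gap, and eight gaps of ten move by 0.7 kcal/mol or less; where the gap is called at B3LYP-D3(BJ)/def2-SVP, in 196 pairs, the order holds at B3LYP-D3(BJ)/def2-TZVP in 179, turns in none and is too close to call in 17; this pair is among those counted. When a further pair of the class is taken up, what the gap is at B3LYP-D3(BJ)/def2-SVP serves as the estimate at B3LYP-D3(BJ)/def2-TZVP, and eight of ten stay within 0.7 kcal/mol of that; a barrier by itself moves by 3.4 kcal/mol in the median, at least twice as far as a gap (0.2 kcal/mol); these numbers are on the change of level alone, not on how true either level is. The gap of this pair moves by 0.1 kcal/mol, which lies within the 0.7 kcal/mol that covers eight cases of ten; the pair's order holds: the propyl member has the lower barrier at B3LYP-D3(BJ)/def2-SVP and at B3LYP-D3(BJ)/def2-TZVP.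

How often such an estimate holds was counted on some computed cases of the class; for further cases it may hold less often.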